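In `COC(=O)[C:8]1=[C:9](c2cccc(F)c2)[O:5][C:3](=[O:10])[C:2]1=[O:1]>>COC(=O)[C:8]([C:9](c1cccc(F)c1)=[O:5])=[C:2]=[O:1].[C-:3]#[O+:10]`, the bonds to be broken are O5-C3 and C3-C2, and the bonds to be made are all added order between atoms already joined. The step drawn here, read from left to right, is a loss of carbon monoxide from a furan-2,3-dione to an alpha-oxoketene.

What is the reactant? It is a five-membered ring with one ring oxygen and four ring carbons. Going round it, C8 is double-bonded to C9, C9 is joined to O5, O5 to C3, C3 to C2, and C2 back to C8.

What sits on these ring atoms? C3 carries the exocyclic oxygen O10 as a carbonyl group, and C2 carries O1 as another, so the two carbonyl carbons are neighbours. C8 carries the methyl ester group. C9 carries a phenyl ring with fluorine at a meta position.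

Which atoms leave the ring? C3 and O10 leave as carbon monoxide, a two-atom molecule drawn with a negative formal charge on C3 and a positive one on O10. C3-O10 rises to a triple bond.

What becomes of the remaining atoms? They now form an open chain. O5 stays on C9, and O5-C9 rises to a double bond, giving a ketone carbonyl attached to the fluorinated phenyl ring. C8-C9 drops to a single bond. C2-C8 rises to a double bond, and C2, still bearing O1, is now the middle carbon of a ketene. C8 thus bears the ester group, the ketone carbon C9 and the ketene carbon C2.

The geometries come from B3LYP-D3(BJ)/def2-SVP; the barriers, electronic energies in the gas phase, count from the reactant at its lowest located minimum. The barrier of this step: 31.6 kcal/mol at B3LYP/def2-SVP; 30.7 kcal/mol at B3LYP-D3(BJ)/def2-SVP; the move, -0.9 kcal/mol. That move has a median of -0.5 kcal/mol in its class (219 steps computed alike) and runs from -1.0 kcal/mol to -0.2 kcal/mol in eight of ten: this step lies inside that span. Between B3LYP/def2-SVP and B3LYP-D3(BJ)/def2-SVP the class's median move is small, -0.5 kcal/mol: on a next step of this class computed alike it is the allowance that counts: 0.5 kcal/mol around the barrier at B3LYP/def2-SVP with the median added, as in eight of ten or more of these steps. For this step too the sum came within the allowance: 31.1 kcal/mol, 0.4 kcal/mol from its barrier at B3LYP-D3(BJ)/def2-SVP.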